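Let us draw this out and take our time. The whole change on the board is `O=[C:2]=[CH:6]Br.Fc1ccc([CH:8]=[O:4])cc1>>O=[C:2]1[C@H:6](Br)[C@@H:8](c2ccc(F)cc2)[O:4]1`. On one side stands the ketene `O=[C:2]=[CH:6]Br`: C2 is the central carbon, with a doubly bonded oxygen on one flank and a double bond to C6 on the other, and C6 carries a bromine and a hydrogen. On the other side stands the aldehyde `Fc1ccc([CH:8]=[O:4])cc1`: C8 carries a hydrogen and a phenyl ring with a fluorine at the para position, and it is doubly bonded to O4.

Now we look at what comes out, `O=[C:2]1[C@H:6](Br)[C@@H:8](c2ccc(F)cc2)[O:4]1`. Its ring has four members, three carbons and one oxygen. Walking round that ring we meet C2, C6, C8 and O4 in turn. The bromine stays on C6, the fluorinated ring stays on C8, and C2 keeps its outer oxygen as a carbonyl group. Two bonds form: C6-C8 is a new bond and C2-O4 is a new bond. C6-C2 drops to a single bond, and C8-O4 drops to a single bond.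

That leaves us with three things to ask. How high is the barrier between the two molecules and the ring? Where along the path does the transition state lie? And do C6-C8 and C2-O4 change together, or one after the other?

We begin by agreeing on what our numbers are. What follows is electronic energy at B3LYP-D3(BJ)/def2-SVP in the gas phase wherever nothing else is named, with each barrier counted from the complex of the two partners. For the bonds, the charges are IAO charges and the bond orders are of Wiberg's kind, in the IAO basis.

We keep two columns on the board now, one for C6-C8 and one for C2-O4, with a third column for the energy. Here is a row for those columns as we go along the path from the reactant end. At 25% of the stretch of the path in which the bonds change the electronic energy at B3LYP-D3(BJ)/def2-SVP in the gas phase is 17.8 kcal/mol above the complex of the two partners, with C6-C8 at 2.58 Å (bond order 0.16), C2-O4 at 1.70 Å (0.49).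

Now we look for the highest point of the path. The transition state lies at 30% of the stretch of the path in which the bonds change, and judged by how far the bond changes have come, the transition state is central. At that point we compare our two columns: at the transition state, C2-O4 is further along than C6-C8.

How high is it? Its height comes out as an 18.0 kcal/mol barrier in electronic energy above the complex of the two partners at B3LYP-D3(BJ)/def2-SVP in the gas phase. Right beside it we write a 22.5 kcal/mol barrier in electronic energy above the complex of the two partners at ωB97M-V/def2-TZVP//B3LYP-D3(BJ)/def2-SVP in the gas phase.

Past that point we go on toward the ring and fill in another row, with the same two columns. At 51% of the stretch of the path in which the bonds change the electronic energy at B3LYP-D3(BJ)/def2-SVP in the gas phase is 16.8 kcal/mol above the complex of the two partners, with C6-C8 at 2.32 Å (bond order 0.41), C2-O4 at 1.47 Å (0.80).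

That brings us to the last question, the one about the two new bonds. Along the path the bonds change in one stage. As for the sequence, along the path C2-O4 changes before C6-C8. Each of the two gets its own mark on the path: C2-O4 is half changed at 27% of the stretch of the path in which the bonds change, and C6-C8 is half changed at 57% of that stretch.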